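What sits on the reacting atoms of `[N-:8]=[N+:7]=[O:5].COc1cccc(C[C:9]#[CH:6])c1>>COc1cccc(C[c:9]2[n:8][n:7][o:5][cH:6]2)c1`? On the alkyne side, C6 is the terminal carbon and bears one hydrogen, and C9 bears a methylene group. That methylene group links C9 to a benzene ring, with a methoxy group meta to the link.

The step drawn here, read from left to right, is a 1,3-dipolar cycloaddition of nitrous oxide to an alkyne.

What stands along the other molecule? Its chain runs O5, N7, N8. O5 has a double bond to N7 and no formal charge. N7 carries a positive formal charge, and N8, at the other end of the chain, carries a negative one and has a double bond to N7.

Which atoms join? The new bond O5-C6 forms, and the new bond N8-C9 forms in the same step.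

What does the product hold? It has a five-membered ring of O5, N7, N8, C9 and C6, with no formal charge on any atom. C6-C9, a triple bond in the alkyne, is a ring bond there.

The zero of every barrier is the separated molecules; nothing was optimised in a solvent model: the gas-phase geometries are kept, and the energy in such a model is computed on them as they are; one level serves throughout, B3LYP-D3(BJ)/def2-SVP, and the energies are electronic. This step has a barrier of 23.6 kcal/mol in the gas phase and one of 24.5 kcal/mol in a conductor-like polarizable continuum model of toluene, and the shift is +0.9 kcal/mol. Across the 99 steps counted in this class, a median shift of +1.0 kcal/mol is found, and a span of +0.8 kcal/mol to +1.3 kcal/mol for eight of ten; this step belongs to those counted and lies within that span. Should a further step of the class come up, add 1.0 kcal/mol to the value in the gas phase, and the result estimates that step's barrier in the conductor-like model of toluene; the margin on that is 0.3 kcal/mol, the span's greatest distance from the median; the margin is as wide as the shift scatters in the class and says nothing of a model's accuracy. Worked through for this step, 23.6 kcal/mol plus 1.0 kcal/mol equals 24.6 kcal/mol, beside 24.5 kcal/mol computed in the conductor-like model of toluene; the gap, 0.1 kcal/mol, lies inside the margin; the barrier in the gas phase, left as it is, lies 0.9 kcal/mol from the value computed in the conductor-like model of toluene.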